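How high is the barrier of this one step, and how long is the forming bond at its transition state? The step as drawn is `Cc1cc(SC2=C(O)O[C@](CCc3ccc(O)cc3)(C(C)C)CC2=O)c(C(C)(C)C)[c:3]c1N(C[CH:1]=[CH2:8])C(=O)c1ccccn1>>Cc1cc(SC2=C(O)O[C@](CCc3ccc(O)cc3)(C(C)C)CC2=O)c(C(C)(C)C)[c:3]2c1N(C(=O)c1ccccn1)C[CH:1][CH2:8]2`.

The drawing shows an attack of an aryl radical on an allyl group that closes a six-membered ring.

The answer begins with the structures. In the reactant, C3 is the aryl carbon that carries the unpaired electron and no hydrogen. One of its ring neighbours bears the tert-butyl group, and the other bears the nitrogen. That nitrogen holds the allyl group and a carbonyl group attached to a pyridine ring. In the allyl group, C1 is the inner alkene carbon and C8 the terminal methylene.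

Comparing the two sides gives the bond changes. C8-C3 forms, and no bond breaks. C8-C1 becomes single, and the unpaired electron stands on C1 in the product, inside the new ring.

Two questions of geometry remain. How far apart are C3 and C8 in the transition structure, and what has happened there to the alkene bond?

For the new bond, the calculation gives C8-C3 measuring 2.25 Å in the transition structure, against C8-C3 measuring 1.53 Å at the product end. For the alkene bond, the optimised structures show a C8-C1 length of 1.32 Å at the path's reactant end, C8-C1 measuring 1.36 Å in the transition state and C8-C1 measuring 1.49 Å at the end of the path.

The remaining question concerns energy. OrbMol v2 (a neural network potential) provided both energies and geometries. For everything that comes now, the measure is gas-phase electronic energy, from the minimum on the reactant side.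

The climb to the transition state comes out as a barrier of 11.3 kcal/mol. For the step as a whole, the computation yields a reaction energy of -22.9 kcal/mol, between the two end minima. The path began from one starting conformer. The potential aims to copy ωB97M-V/def2-TZVPD.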